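What barrier and what transition state belong to the step `C[CH:2](N)[C:6](C)(C)[NH:3]O>>C[C:2](N)([NH:3]O)[CH:6](C)C`?

The forecaster thought of one four-center event on seeing these structures. It pictured the hydrogen and the nitrogen shifting across one retained carbon-carbon bond in a single concerted move. The forecaster judged such a double shift to be disfavoured by orbital topology. It reasoned that simple bond stretching could not reach the transition state. The forecaster pictured both migrating atoms bridging the two carbons at once in an electron-deficient arrangement. The amino group on C2 should donate into the deficiency there, and the two methyl groups on C6 should support positive character at that carbon. The forecaster thought these substituents would change matters only somewhat. The nitrogen with its oxygen substituent was thought to be a moderately good migrating group. The forecaster reasoned that the new carbon bearing two nitrogens should leave the reaction close to thermoneutral, and it concluded that the transition state should be central. The forecaster expected the hydrogen to be shared almost evenly between the two carbons, which would stretch the forming C6-H2 bond beyond a normal length. It expected the breaking C6-N3 bond to be elongated as well. The forecaster concluded that the forbidden four-center geometry should be what fixes the barrier.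

The drawn structures settle what must change. In `C[CH:2](N)[C:6](C)(C)[NH:3]O`, C2 carries a methyl group, an amino group and H2, and C6 carries two methyl groups and N3, which bears a hydroxyl group. In `C[CH:6](C)[C:2](C)(N)[NH:3]O`, the former H2 is bonded to C6 and N3 to C2. C6-H2 and C2-N3 form; C2-H2 and C6-N3 break. The reacting atoms make up a ring of four atoms at the transition state.

The geometry of the breaking bonds comes next. The reactant end of the path has a C2-H2 distance of 1.11 Å at the reactant end of the path and a C6-N3 distance of 1.48 Å. The optimised transition state has a C2-H2 distance of 1.65 Å at the transition state and a C6-N3 distance of 2.32 Å. The forecast of 2.00 Å for C6-N3 was 0.32 Å too short.

The product end of the path has a C6-H2 distance of 1.10 Å at the product end of the path and a C2-N3 distance of 1.48 Å. At the transition state the forming bonds stand with a C2-N3 distance of 2.68 Å at the transition state and a C6-H2 distance of 1.50 Å. The forecast of 1.35 Å for C6-H2 was 0.15 Å too short.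

Bond orders then tell how far each change has gone. Here by bond order is meant the Wiberg bond order in the IAO basis, by charge the IAO charge, at B3LYP-D3(BJ)/def2-SVP. For the two breaking bonds, the bond order of C2-H2 at the transition state, 0.25, and that of C6-N3, 0.23, are about the same. C2-H2 has covered 73% of the way to its product bond order at the transition state, and C6-N3 has covered 78% of the way to its product bond order. For the two forming bonds, the bond order of C2-N3 at the transition state, 0.03, is smaller than that of C6-H2, 0.39. C6-H2 has covered 41% of the way to its product bond order at the transition state, while C2-N3 has covered 0% of the way to its product bond order. The four forming and breaking bonds have made 48% of their change in bond order on average, and the step shows a synchronicity of 0.62 at the transition state. The blind forecast that the transition state would be central holds: this is a central transition state.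

The two migrating atoms also carry charge. The reactant end of the path has H2 with a charge of 0.11 e at the reactant end of the path and N3 with a charge of -0.25 e. The transition state has H2 with a charge of -0.06 e at the transition state and N3 with a charge of -0.60 e.

The energy remains. In what follows, barriers are counted from the minimum at the reactant end of the path; unless something else is named they are given in electronic energy, in the gas phase, at ωB97M-V/def2-TZVP//B3LYP-D3(BJ)/def2-SVP. The calculation puts this step at a barrier of 99.2 kcal/mol in electronic energy above the minimum at the reactant end of the path at ωB97M-V/def2-TZVP//B3LYP-D3(BJ)/def2-SVP in the gas phase. The blind forecast of 62.0 kcal/mol for the barrier in electronic energy above the minimum at the reactant end of the path at ωB97M-V/def2-TZVP//B3LYP-D3(BJ)/def2-SVP in the gas phase was 37.2 kcal/mol too low.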